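Begin with the two molecules as drawn. In the dipole `O=C1CC[N+:6](=[CH2:3])[N-:7]1` the ring nitrogen N6 carries the formal positive charge and a double bond to the methylene carbon C3, while its neighbour N7 carries the formal negative charge and stands next to the ring carbonyl group. In the alkene `C/[CH:2]=[CH:5]\[N+](=O)[O-]` the double bond joins C2, which bears a methyl group, to C5, which bears the nitro group. The methyl and nitro groups stand cis across that double bond.

Which atoms can join? C3 and N7 are the ends of the dipole, and each must find a carbon of the alkene. C3 can bond to C2 and N7 to C5, which puts the nitro-bearing carbon at nitrogen. Or C3 can bond to C5 and N7 to C2, which puts the nitro-bearing carbon at carbon. In both pairings two bonds form, while C3-N6 and C2-C5 each drop to a single bond. Each pairing has an exo and an endo path, named by the place of the nitro group, which gives four paths from the same two molecules. The exo path with the nitro-bearing carbon at nitrogen ends in `C[C@H]1CN2CCC(=O)N2[C@H]1[N+](=O)[O-]`, and the endo one ends in `C[C@@H]1CN2CCC(=O)N2[C@@H]1[N+](=O)[O-]`. With the nitro-bearing carbon at carbon, the endo path ends in `C[C@H]1[C@@H]([N+](=O)[O-])CN2CCC(=O)N12` and the exo one ends in `C[C@@H]1[C@H]([N+](=O)[O-])CN2CCC(=O)N12`. Within each pairing the exo and endo products are drawn as mirror images, but the hand is arbitrary, since each path gives both enantiomers.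

What might one foresee from these structures? The forecaster reasoned that C3 would be the electrophilic end of the dipole and that N7 would be the nucleophilic end. It reasoned that the nitro group would make C2 the electrophilic carbon of the alkene and that C5 would offer the electron density for bonding. The forecaster expected that N7 with C2 and C3 with C5 would be the matched pairing. The forecaster argued that the other pairing would put like centres together, two electron-poor and two electron-rich. The forecaster expected that the two paths with the nitro-bearing carbon at carbon would have barriers below those of the two with it at nitrogen. In the endo approach the nitro oxygens should interact favourably with the positively charged iminium fragment. The forecaster expected that the endo path would have the lower barrier within each pairing.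

Now the barriers. Unless something else is named, an energy here is an electronic energy at ωB97M-V/def2-TZVP on geometries from B3LYP-D3(BJ)/def2-SVP in the gas phase and a barrier is counted from the separated molecules. The blind forecast that the barriers would rise in the order the endo nitro-bearing carbon at carbon path, the exo nitro-bearing carbon at carbon path, the endo nitro-bearing carbon at nitrogen path and the exo nitro-bearing carbon at nitrogen path holds as far as the calculation tells them apart: in rising order of the barrier in electronic energy above the separated molecules at ωB97M-V/def2-TZVP//B3LYP-D3(BJ)/def2-SVP in the gas phase: the exo nitro-bearing carbon at carbon path, 3.8 kcal/mol, and the endo nitro-bearing carbon at carbon path, 4.4 kcal/mol, about the same; the endo nitro-bearing carbon at nitrogen path, 8.0 kcal/mol; the exo nitro-bearing carbon at nitrogen path, 9.7 kcal/mol.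

What do the four transition states look like? By bond order is meant the Wiberg bond order in the IAO basis, at B3LYP-D3(BJ)/def2-SVP. The exo path that forms C3-C2 and N7-C5 has C3-C2 at 2.07 Å and N7-C5 at 2.34 Å at the transition state of the exo nitro-bearing carbon at nitrogen path, and on average the two forming bonds stand at 34% of their change in bond order. The endo path that forms C3-C5 and N7-C2 has C3-C5 at 2.20 Å and N7-C2 at 2.10 Å at the transition state of the endo nitro-bearing carbon at carbon path, and on average the two forming bonds stand at 38% of their change in bond order. Back in the pairing of C3-C2 and N7-C5, the endo path has C3-C2 at 2.01 Å and N7-C5 at 2.42 Å at the transition state of the endo nitro-bearing carbon at nitrogen path, and on average the two forming bonds stand at 35% of their change in bond order. The exo path of the pairing of C3-C5 and N7-C2 has C3-C5 at 2.26 Å and N7-C2 at 2.07 Å at the transition state of the exo nitro-bearing carbon at carbon path, and on average the two forming bonds stand at 36% of their change in bond order. The transition state is early in all four paths.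

How evenly do the two new bonds move? In rising order of the synchronicity at the transition state: the endo nitro-bearing carbon at nitrogen path, 0.59; the exo nitro-bearing carbon at nitrogen path, 0.69; the exo nitro-bearing carbon at carbon path, 0.91, and the endo nitro-bearing carbon at carbon path, 0.95, about the same. The pairing of C3-C2 and N7-C5 can be read bond by bond: at the transition state of the exo nitro-bearing carbon at nitrogen path, N7-C5 is less advanced than C3-C2. In the same way, at the transition state of the endo nitro-bearing carbon at nitrogen path, N7-C5 is less advanced than C3-C2.

How far apart do the paths stand in barrier? Inside the pairing that forms C3-C5 and N7-C2, the barrier in electronic energy above the separated molecules at ωB97M-V/def2-TZVP//B3LYP-D3(BJ)/def2-SVP in the gas phase of the exo nitro-bearing carbon at carbon path and that of the endo nitro-bearing carbon at carbon path lie 0.6 kcal/mol apart, which counts as about the same. The exo nitro-bearing carbon at carbon path and the endo nitro-bearing carbon at carbon path lie too close to name a winner. Set beside the endo path of the other pairing, the barrier in electronic energy above the separated molecules at ωB97M-V/def2-TZVP//B3LYP-D3(BJ)/def2-SVP in the gas phase of the exo nitro-bearing carbon at carbon path lies 4.2 kcal/mol below that of the endo nitro-bearing carbon at nitrogen path. Between the two exo paths, the barrier in electronic energy above the separated molecules at ωB97M-V/def2-TZVP//B3LYP-D3(BJ)/def2-SVP in the gas phase of the exo nitro-bearing carbon at carbon path lies 5.9 kcal/mol below that of the exo nitro-bearing carbon at nitrogen path.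

What remains is the energy of each product side. In rising order of the reaction energy in electronic energy between the separate, relaxed molecules of the two sides at ωB97M-V/def2-TZVP//B3LYP-D3(BJ)/def2-SVP in the gas phase: the endo nitro-bearing carbon at nitrogen path, -49.1 kcal/mol, and the exo nitro-bearing carbon at nitrogen path, -49.1 kcal/mol, about the same; the endo nitro-bearing carbon at carbon path, -46.0 kcal/mol, and the exo nitro-bearing carbon at carbon path, -46.0 kcal/mol, about the same.

Does the reaction energy go along with the barrier here?

Among the four paths, in every pair that differs in both, the lower barrier in electronic energy above the separated molecules at ωB97M-V/def2-TZVP//B3LYP-D3(BJ)/def2-SVP in the gas phase goes with the higher reaction energy between the separate, relaxed molecules of the two sides; in one further pair the barrier differs though the reaction energy does not.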